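What sits on the reacting atoms? The step as drawn is `CO/[C:9](=[N:7]\C)[N-:8][N+:4]#[C:1]C(F)F>>CO[c:9]1[n:7](C)[c:1](C(F)F)[n:4][n:8]1`. C1 carries the difluoromethyl group and is triply bonded to N4, which bears the formal positive charge. N4 is joined to N8, which bears the formal negative charge, and N8 is joined to C9. C9 holds the methoxy group and is doubly bonded to N7, and N7 carries a methyl group. The chain runs C1, N4, N8, C9, N7, so the one new bond, C1-N7, closes a five-membered ring. In that ring, C1-N4 drops to a double bond, C9-N7 drops to a single bond and N8-C9 rises to a double bond. The step drawn here, read from left to right, is a ring closure of an N-imidoyl nitrile imine to a 4H-1,2,4-triazole.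

What has to be known here? How high is the barrier to this closure? How far does that number depend on the level that produces it? And how far does the reaction energy depend on the level? The saddle point and the minima on both sides were optimised at B3LYP-D3(BJ)/def2-SVP, and each of the levels named below is a single point on those structures. The setting, unless another is named: electronic energy, B3LYP-D3(BJ)/def2-SVP, the gas phase, with a barrier measured from the reactant at its lowest located minimum.

On the way to the C1-N7 bond, the reactant meets a barrier that comes to 6.2 kcal/mol above the reactant at its lowest located minimum, in electronic energy at B3LYP-D3(BJ)/def2-SVP in the gas phase. A sceptic asks for a second number on the same structures, and the first single point supplies a barrier that comes to 6.6 kcal/mol above the reactant at its lowest located minimum, in electronic energy at B3LYP/6-31G(d)//B3LYP-D3(BJ)/def2-SVP in the gas phase. Then comes a barrier that comes to 5.5 kcal/mol above the reactant at its lowest located minimum, in electronic energy at B3LYP-D3(BJ)/6-31G(d)//B3LYP-D3(BJ)/def2-SVP in the gas phase. Is the number tied to one family of methods? The next single point brings a barrier that comes to 6.6 kcal/mol above the reactant at its lowest located minimum, in electronic energy at M06-2X/6-31G(d)//B3LYP-D3(BJ)/def2-SVP in the gas phase. Two single points remain. One of them returns a barrier that comes to 5.6 kcal/mol above the reactant at its lowest located minimum, in electronic energy at ωB97X-D/6-311+G(d,p)//B3LYP-D3(BJ)/def2-SVP in the gas phase. The other returns a barrier that comes to 6.3 kcal/mol above the reactant at its lowest located minimum, in electronic energy at ωB97X-D/def2-TZVP//B3LYP-D3(BJ)/def2-SVP in the gas phase.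

Now the other end of the path: what separates the reactant from the ring? The starting value is a -60.3 kcal/mol reaction energy between the reactant and the product, each at its lowest located minimum, in electronic energy at B3LYP-D3(BJ)/def2-SVP in the gas phase. Next stand a -59.9 kcal/mol reaction energy between the reactant and the product, each at its lowest located minimum, in electronic energy at B3LYP/6-31G(d)//B3LYP-D3(BJ)/def2-SVP in the gas phase and a -61.6 kcal/mol reaction energy between the reactant and the product, each at its lowest located minimum, in electronic energy at B3LYP-D3(BJ)/6-31G(d)//B3LYP-D3(BJ)/def2-SVP in the gas phase. Then come a -68.0 kcal/mol reaction energy between the reactant and the product, each at its lowest located minimum, in electronic energy at M06-2X/6-31G(d)//B3LYP-D3(BJ)/def2-SVP in the gas phase and a -66.6 kcal/mol reaction energy between the reactant and the product, each at its lowest located minimum, in electronic energy at ωB97X-D/6-311+G(d,p)//B3LYP-D3(BJ)/def2-SVP in the gas phase. The series closes with a -65.7 kcal/mol reaction energy between the reactant and the product, each at its lowest located minimum, in electronic energy at ωB97X-D/def2-TZVP//B3LYP-D3(BJ)/def2-SVP in the gas phase.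

One question is still open: how far does each barrier stand from the value on the level of the optimisation? Take the levels in the same order. Going from B3LYP-D3(BJ)/def2-SVP to B3LYP/6-31G(d)//B3LYP-D3(BJ)/def2-SVP, in electronic energy in the gas phase, moves the barrier, counted from the reactant at its lowest located minimum, by 0.4 kcal/mol: the two values count as about the same. Next, going from B3LYP-D3(BJ)/def2-SVP to B3LYP-D3(BJ)/6-31G(d)//B3LYP-D3(BJ)/def2-SVP, in electronic energy in the gas phase, moves the barrier, counted from the reactant at its lowest located minimum, by 0.7 kcal/mol: the two values count as about the same. In the third case, going from B3LYP-D3(BJ)/def2-SVP to M06-2X/6-31G(d)//B3LYP-D3(BJ)/def2-SVP, in electronic energy in the gas phase, moves the barrier, counted from the reactant at its lowest located minimum, by 0.4 kcal/mol: the two values count as about the same. In the fourth, going from B3LYP-D3(BJ)/def2-SVP to ωB97X-D/6-311+G(d,p)//B3LYP-D3(BJ)/def2-SVP, in electronic energy in the gas phase, moves the barrier, counted from the reactant at its lowest located minimum, by 0.6 kcal/mol: the two values count as about the same. Last, going from B3LYP-D3(BJ)/def2-SVP to ωB97X-D/def2-TZVP//B3LYP-D3(BJ)/def2-SVP, in electronic energy in the gas phase, moves the barrier, counted from the reactant at its lowest located minimum, by 0.1 kcal/mol: the two values count as about the same.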